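Which bonds are new on the product side of `CC(=O)[CH:3]=[N+:8]=[N-:7].C/[CH:5]=[CH:4]/[N+](=O)[O-]>>CC(=O)[C@@H:3]1[N:8]=[N:7][C@H:4]([N+](=O)[O-])[C@H:5]1C`, which are gone, and what sits at the atoms that react?

The bonds change in a ring of five atoms, which read round as C3, N8, N7, C4 and C5. The step drawn here, read from left to right, is a 1,3-dipolar cycloaddition of a diazo compound to an alkene. On the left stands the diazo compound `CC(=O)[CH:3]=[N+:8]=[N-:7]`, whose carbon C3 is drawn with a double bond to N8. N8 bears a formal positive charge and the terminal nitrogen N7 a formal negative one. C3 also carries an acetyl group and one hydrogen. Its partner is the nitroalkene `C/[CH:5]=[CH:4]/[N+](=O)[O-]`, with the double bond C5-C4 drawn trans. A methyl group sits on C5 and a nitro group on C4. The right side holds one molecule, `CC(=O)[C@@H:3]1[N:8]=[N:7][C@H:4]([N+](=O)[O-])[C@H:5]1C`. Two bonds form: C3-C5 joins the diazo carbon to the methyl-bearing carbon, and N7-C4 joins the terminal nitrogen to the nitro-bearing carbon. C3-N8 drops to a single bond, and C5-C4 drops to a single bond. N8 and N7 carry no formal charge on the product side. C3, C4 and C5 are each drawn there as a stereocentre.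

The two reaction energies told here are taken between the separate, relaxed molecules of the two sides, as the product side's energy less the reactant side's; in this class two molecules become one; the geometries, the harmonic frequencies and the energies all come from one level, B3LYP-D3(BJ)/def2-SVP in the gas phase. This step has an electronic reaction energy of -22.8 kcal/mol; with zero-point energy it stands at -18.4 kcal/mol: a correction of +4.4 kcal/mol. Zero-point energy is what vibrations hold even at absolute zero; where two molecules join, part of their translation and rotation turns into new vibrations, which add to the product side's zero-point energy. Class aside, over 22,029 computed steps in which two molecules become one, none larger than 28 non-hydrogen atoms, +4.5 kcal/mol is the median correction, and from +3.4 kcal/mol to +5.6 kcal/mol lie four in five; so a step of no known class is estimated by its electronic reaction energy plus 4.5 kcal/mol, with 1.1 kcal/mol as the margin. That count is mostly of cycloadditions, though, and a whole class of any kind can lie outside its margin. Within the class, over 719 counted steps, the correction has its median at +4.9 kcal/mol; +4.1 kcal/mol to +5.6 kcal/mol holds four of five; the step told here stands inside that range. With the class known, add 4.9 kcal/mol to a further step's electronic reaction energy to get the one with zero-point energy, with a margin of 0.8 kcal/mol (how far that range reaches from its median); the margins told here describe the correction's spread, not the reaction energy's accuracy. Here the rule by the count of molecules yields -18.3 kcal/mol and the calculation -18.4 kcal/mol: a gap of 0.1 kcal/mol, inside that rule's margin of 1.1 kcal/mol. Worked with the class's median, -22.8 kcal/mol plus 4.9 kcal/mol comes to -17.9 kcal/mol, 0.5 kcal/mol from the computed -18.4 kcal/mol, inside the class's margin of 0.8 kcal/mol; here the coarser rule comes nearer.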